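`C=C(/[CH:2]=[C:8](/C)O)[NH:5]C`

The bonds in question are N5-C8 and C8-C2 in `C=C(/[CH:2]=[C:8](/C)O)[NH:5]C>>C=C1[CH-:2][C@@:8](C)(O)[N@@H+:5]1C`. The steps of one class all share one pattern of changing bonds between the same elements; in this step a carbon-nitrogen bond forms and a carbon-carbon double bond becomes a single bond; the members are steps that start from one molecule, taken from a public data set and computed anew. The class takes in which changing bonds share an atom and leaves out all else in a structure; in size the members go up to 10 non-hydrogen atoms.

What is the starting molecule? It is an open-chain diene, `C=C(/[CH:2]=[C:8](/C)O)[NH:5]C`. One double bond joins a methylene end to an unlabelled carbon, and that carbon also carries N5. A single bond links the same carbon to C2, and the second double bond is C8-C2.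

What do the reacting atoms carry? N5 bears a hydrogen and a methyl group beside its bond to the unlabelled carbon. C2 bears one hydrogen. C8 bears a methyl group and a hydroxyl group.

How are N5 and C8 related in the reactant? They are the two ends of a chain of four atoms: N5, the unlabelled carbon, C2 and C8. No bond joins them.

What changes? N5-C8 forms, and C8-C2 drops to a single bond. No bond breaks in the drawing.

What is new in the product, `C=C1[CH-:2][C@@:8](C)(O)[N@@H+:5]1C`? A four-membered ring has closed. C8 now carries four single bonds, to its methyl group, its hydroxyl group, C2 and N5, and it is drawn as a stereocentre. N5 bears a formal positive charge and is a stereocentre as drawn too, and C2 bears a formal negative charge.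

Measured from the minimum at the reactant end of the path, the two barriers share one level, B3LYP-D3(BJ)/def2-SVP, which also gave geometries and harmonic frequencies; the gas counts as ideal, 1 atm, 298.15 K; in this class one molecule passes through the saddle point. A Gibbs free energy of activation adds to the electronic barrier the changes in zero-point energy, thermal enthalpy and, times minus the temperature, entropy. For this step the calculation gives 57.9 kcal/mol in electronic energy and 56.6 kcal/mol in free energy: its correction is -1.3 kcal/mol. Over 77 counted steps of the class: a median correction of -1.3 kcal/mol, -2.6 kcal/mol to 0.0 kcal/mol for four in five; this step's correction lies inside that range. The rule to carry over: electronic barrier less 1.3 kcal/mol gives the barrier in free energy, within 1.3 kcal/mol for at least four in five counted steps. Here: 56.6 kcal/mol with the median correction, 56.6 kcal/mol by the calculation: 0.0 kcal/mol apart, inside the margin.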